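`C/[N+:9]([CH2-:2])=[CH:6]\[C:3](C)=O.CC[C:8]#[C:5]C`

Let us begin with what sits on the board. On one side C6 carries a hydrogen and an acetyl group through C3, and it is drawn double to N9. N9 bears a methyl group and the methylene end C2, with a formal positive charge on N9 and a formal negative charge on C2. On the other side is an internal alkyne: C8 bears an ethyl group and C5 bears a methyl group. Written out, the step is `C/[N+:9]([CH2-:2])=[CH:6]\[C:3](C)=O.CC[C:8]#[C:5]C>>CC[C:8]1=[C:5](C)[CH2:2][N:9](C)[C@@H:6]1[C:3](C)=O`. Two bonds form, C6-C8 and C2-C5. The product holds a five-membered ring with one carbon-carbon double bond.

The step drawn here, read from left to right, is a 1,3-dipolar cycloaddition of an azomethine ylide to an alkyne.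

What height should we put on this from the drawing alone? The forecaster reasoned that the filled orbital of the ylide would meet the empty orbital of the alkyne. It reasoned that this interaction should be weak because the alkyne lacks an activating group. The ethyl group near C8 should add to the climb. The loss of acetyl conjugation as C6 pyramidalizes should add to it as well. For the energy of the whole step, the forecaster argued that the second pi bond of a triple bond should be weak against a new sigma bond. It expected the ylide to enter as a high-energy species. Loss of acetyl conjugation in the product would offset part of that gain.

Now we turn to energies: here the level is ωB97M-V/def2-TZVP//B3LYP-D3(BJ)/def2-SVP in the gas phase, energies are told in electronic energy and a barrier is measured from the separated molecules, save where something else is named. The calculation gives a 7.5 kcal/mol barrier in electronic energy above the separated molecules at ωB97M-V/def2-TZVP//B3LYP-D3(BJ)/def2-SVP in the gas phase. The blind forecast of 14.0 kcal/mol for the barrier in electronic energy above the separated molecules at ωB97M-V/def2-TZVP//B3LYP-D3(BJ)/def2-SVP in the gas phase was 6.5 kcal/mol too high.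

Next we vary the method: level after level on the same structures (the saddle point and the minima on both sides, from B3LYP-D3(BJ)/def2-SVP), the barrier in electronic energy above the separated molecules in the gas phase reads 4.3 kcal/mol at B3LYP-D3(BJ)/def2-SVP, 3.2 kcal/mol at B3LYP-D3(BJ)/6-31G(d), 3.3 kcal/mol at PBE0-D3(BJ)/def2-SVP, 5.6 kcal/mol at PBE0-D3(BJ)/def2-TZVP and 7.5 kcal/mol at ωB97M-V/def2-TZVP. Swapping the basis set alone, in electronic energy in the gas phase, the change from B3LYP-D3(BJ)/def2-SVP to B3LYP-D3(BJ)/6-31G(d)//B3LYP-D3(BJ)/def2-SVP lowers the barrier, counted from the separated molecules, by 1.1 kcal/mol. Swapping the functional alone, in electronic energy in the gas phase, the change from B3LYP-D3(BJ)/def2-SVP to PBE0-D3(BJ)/def2-SVP//B3LYP-D3(BJ)/def2-SVP moves the barrier, counted from the separated molecules, by 1.0 kcal/mol: the two values count as about the same. Swapping functional and basis set, in electronic energy in the gas phase, the change from B3LYP-D3(BJ)/def2-SVP to PBE0-D3(BJ)/def2-TZVP//B3LYP-D3(BJ)/def2-SVP raises the barrier, counted from the separated molecules, by 1.3 kcal/mol.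

Then we surround the molecules with a continuum: the barrier, counted from the separated molecules, rises by 2.8 kcal/mol on the way from the gas phase into a conductor-like polarizable continuum model of acetonitrile, at B3LYP-D3(BJ)/def2-SVP, in electronic energy. With the other model of the same solvent, the barrier, counted from the separated molecules, rises by 3.0 kcal/mol on the way from the gas phase into the SMD (solvation model based on density) continuum model of acetonitrile, at B3LYP-D3(BJ)/def2-SVP, in electronic energy. Moving to the second solvent, the barrier, counted from the separated molecules, rises by 1.5 kcal/mol on the way from the gas phase into a conductor-like polarizable continuum model of toluene, at B3LYP-D3(BJ)/def2-SVP, in electronic energy. In its other model, the barrier, counted from the separated molecules, rises by 2.1 kcal/mol on the way from the gas phase into the SMD (solvation model based on density) continuum model of toluene, at B3LYP-D3(BJ)/def2-SVP, in electronic energy.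

Where does the step lead? The path ends with a reaction energy of -59.3 kcal/mol in electronic energy between the minima at the two ends of the path at ωB97M-V/def2-TZVP//B3LYP-D3(BJ)/def2-SVP in the gas phase. We also have a reaction energy of -51.7 kcal/mol in electronic energy between the minima at the two ends of the path at B3LYP-D3(BJ)/def2-SVP in the gas phase. We finally reach a reaction energy of -74.2 kcal/mol in electronic energy between the separate, relaxed molecules of the two sides at ωB97M-V/def2-TZVP//B3LYP-D3(BJ)/def2-SVP in the gas phase. The blind forecast of -60.0 kcal/mol for the reaction energy in electronic energy between the separate, relaxed molecules of the two sides at ωB97M-V/def2-TZVP//B3LYP-D3(BJ)/def2-SVP in the gas phase was 14.2 kcal/mol too high.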